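Study note for later, the step with its labels: `c1ccc(cc1/C=C/C(N1N=C(c2ccc([N+](=O)[O-])cc2)O[C@@H]1c1cc2c(n[c:3]1[Cl:8])cccc2)=O)Cl.c1(cc[c:2](cc1)[O-:4])F>>Clc1cccc(/C=C/C(N2N=C(O[C@@H]2c2cc3ccccc3n[c:3]2[O:4][c:2]2ccc(F)cc2)c2ccc([N+](=O)[O-])cc2)=O)c1.[Cl-:8]`.

The forecaster thought that the ring nitrogen next to C3 should take up negative charge as O4 adds, and that this should make the position well activated. Chloride was expected to be a fair leaving group. The forecaster pictured the two partners strongly bound to each other in the gas phase. It pictured the phenoxide lying against polarised carbon-hydrogen bonds and the electron-poor parts of the substrate. It reasoned that part of this binding would be given up at the saddle point as the charge spreads out. The forecaster judged phenoxide a stabilised and rather weak nucleophile, and it thought the fluorine would change little. These factors should raise the barrier, the forecaster's reasoning went. It reasoned that in the gas phase the phenoxide should be spared one penalty on approach. The forecaster concluded with one figure for the barrier. The forecaster expected C3-O4 to be well advanced and long at the transition state. It expected C3-Cl8 to be clearly stretched there, because loss of chloride should accompany addition.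

Now my own reading of the drawing. The substrate bears chlorine on C3, and C3 is bonded to the ring nitrogen. The 4-fluorophenoxide has its formal negative charge on O4, which is bonded to the ring carbon C2. Two bonds change as drawn: C3-O4 forms and C3-Cl8 breaks. The products are an aryl ether and chloride.

The step is an attack of an anion at a halogen-bearing aromatic carbon.

The neural network potential OrbMol v2 provided both energies and geometries. A convention to keep in mind for the energies: counting starts at the two partners' complex, in gas-phase electronic energy.

How high is this step? The step has a barrier of 8.3 kcal/mol, and the blind guess of 17.0 kcal/mol for the barrier turned out 8.7 kcal/mol too high. Overall it carries a reaction energy that comes to -37.6 kcal/mol from the first minimum to the last, where the products remain together as one complex. One arrangement and conformer of the partners was followed, and a lower one may exist.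

On to the geometry, with one definition for what comes: GFN2-xTB provided the Wiberg bond orders and the charges.

The forming bond is the obvious place to begin. The transition state has C3-O4 at 1.87 Å in the transition structure, and the forecast of 1.90 Å for C3-O4 was 0.03 Å too long. The product has a C3-O4 separation of 1.34 Å at the product end. Back at the saddle point, the calculation yields a bond order of 0.41 for C3-O4 at the transition state, beside a bond order of 1.23 for C2-O4. As for the two partners, the 4-fluorophenoxide has given up electron density at the transition state, and the substrate has taken up electron density at the transition state.

The breaking bond comes next. The reactant has C3-Cl8 measuring 1.74 Å at the path's reactant end. The saddle point carries a bond order of 0.88 for C3-Cl8 at the transition state. Its optimised structure has C3-Cl8 measuring 1.81 Å at the transition state, and the forecast of 2.00 Å for C3-Cl8 came out 0.19 Å too long. The potential imitates ωB97M-V in def2-TZVPD. To agree with DFT on steps of this kind, the energy of the saddle point was lowered by three tenths of a kcal/mol.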